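`FC(F)(F)[C:7]1=[CH:6][C@H:5](Oc2ccccc2)[O:3]1`

For later: start from the drawing, before any energy. C7 carries the trifluoromethyl group, C5 carries a phenoxy group and one hydrogen, and C6, between them, carries one hydrogen. O3 links C5 and C7. The ring has four atoms, three carbons and one oxygen. The whole step as drawn is `FC(F)(F)[C:7]1=[CH:6][C@H:5](Oc2ccccc2)[O:3]1>>FC(F)(F)[C:7](/[CH:6]=[CH:5]/Oc1ccccc1)=[O:3]`.

Reading across the arrow, O3-C5 breaks. O3-C7 rises to a double bond, C6-C5 rises to a double bond, and C7-C6 drops to a single bond. On the right, C7 is a carbonyl carbon still holding the trifluoromethyl group, and C5 keeps its phenoxy group on the new double bond. C5 is a stereocentre in the reactant as drawn, and the product has none.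

As drawn, from left to right, this step is a four-electron ring opening of a 2H-oxete.

Open questions for these notes: how high is the saddle point between the two structures? Where does the count of that height start? How far does the number move with the level, and with the medium?

Conventions come next. What follows is electronic energy at ωB97M-V/def2-TZVP on geometries from B3LYP-D3(BJ)/def2-SVP in the gas phase, with each barrier counted from the reactant at its lowest located minimum, wherever nothing else is named.

The ring opening costs a barrier that comes to 12.1 kcal/mol above the reactant at its lowest located minimum, in electronic energy at ωB97M-V/def2-TZVP//B3LYP-D3(BJ)/def2-SVP in the gas phase.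

Now the starting point. Only one molecule takes part in this step. The count can also start from a second point, which gives a barrier that comes to 12.1 kcal/mol above the minimum at the reactant end of the path, in electronic energy at ωB97M-V/def2-TZVP//B3LYP-D3(BJ)/def2-SVP in the gas phase.

Now the level. The barrier in electronic energy above the reactant at its lowest located minimum in the gas phase, always with the saddle point and the minima on both sides as optimised at B3LYP-D3(BJ)/def2-SVP, comes to 9.2 kcal/mol at B3LYP-D3(BJ)/def2-SVP, 7.4 kcal/mol at B3LYP-D3(BJ)/def2-TZVP, 11.0 kcal/mol at PBE0-D3(BJ)/def2-TZVP, 13.4 kcal/mol at ωB97X-D/def2-SVP and 12.1 kcal/mol at ωB97M-V/def2-TZVP.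

Each shift below is taken against the level that made the geometries. Staying with the same functional, from B3LYP-D3(BJ)/def2-SVP to B3LYP-D3(BJ)/def2-TZVP//B3LYP-D3(BJ)/def2-SVP the barrier, counted from the reactant at its lowest located minimum, falls by 1.8 kcal/mol; both barriers are in electronic energy in the gas phase. Changing functional and basis, from B3LYP-D3(BJ)/def2-SVP to PBE0-D3(BJ)/def2-TZVP//B3LYP-D3(BJ)/def2-SVP the barrier, counted from the reactant at its lowest located minimum, rises by 1.8 kcal/mol; both barriers are in electronic energy in the gas phase. Keeping the basis and swapping the functional, from B3LYP-D3(BJ)/def2-SVP to ωB97X-D/def2-SVP//B3LYP-D3(BJ)/def2-SVP the barrier, counted from the reactant at its lowest located minimum, rises by 4.2 kcal/mol; both barriers are in electronic energy in the gas phase.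

Solvent comes last, with two continuum models for each of two media. For the first pair, the barrier, counted from the reactant at its lowest located minimum, falls by 1.5 kcal/mol on the way from the gas phase into a conductor-like polarizable continuum model of acetonitrile, at B3LYP-D3(BJ)/def2-SVP, in electronic energy. Alongside it, the barrier, counted from the reactant at its lowest located minimum, falls by 1.2 kcal/mol on the way from the gas phase into the SMD (solvation model based on density) continuum model of acetonitrile, at B3LYP-D3(BJ)/def2-SVP, in electronic energy. Turning to the second pair, the barrier, counted from the reactant at its lowest located minimum, moves by 0.8 kcal/mol on the way from the gas phase into a conductor-like polarizable continuum model of toluene, at B3LYP-D3(BJ)/def2-SVP, in electronic energy: the two values count as about the same. Finally, the barrier, counted from the reactant at its lowest located minimum, moves by 0.6 kcal/mol on the way from the gas phase into the SMD (solvation model based on density) continuum model of toluene, at B3LYP-D3(BJ)/def2-SVP, in electronic energy: the two values count as about the same.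

The path ends at `O=C(/C=C/Oc1ccccc1)C(F)(F)F`. The geometry's own level has a reaction energy that comes to -30.5 kcal/mol between the minima at the two ends of the path, in electronic energy at B3LYP-D3(BJ)/def2-SVP in the gas phase. The step has a reaction energy that comes to -26.2 kcal/mol between the minima at the two ends of the path, in electronic energy at ωB97M-V/def2-TZVP//B3LYP-D3(BJ)/def2-SVP in the gas phase.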